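Notes to self on this one, beginning with what sits on the reacting atoms in the drawing: `Fc1ccccc1[CH2:1][C:7][Cl:6]>>Fc1ccccc1/[CH:1]=[CH:7]\[Cl:6]`. On the left, C1 carries the aryl ring, H1, one further hydrogen that the labels leave unnamed, and C7. The aryl ring is a benzene ring with one fluorine on it, and the ring carbon bearing that fluorine is the direct neighbour of the ring carbon bearing C1. So the fluorine is ortho to the side chain. C7 is the carbene carbon: in `Fc1ccccc1[CH2:1][C:7][Cl:6]` it is drawn with two neighbours, C1 and Cl6. The chlorine sits directly on the carbene carbon, and the fluorophenyl ring sits on the adjacent carbon, C1. On the right, `Fc1ccccc1/[CH:1]=[CH:7]\[Cl:6]` is an alkene with C1 and C7 as its two double-bonded carbons, each bearing one hydrogen. C1 keeps the fluorophenyl ring, C7 keeps the chlorine, and the two groups are drawn cis across the double bond.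

The step drawn here, read from left to right, is a 1,2-shift of hydrogen in a singlet carbene.

Now the bookkeeping, atom by atom. H1 starts on C1 and ends on C7, so the hydrogen travels between two directly bonded carbons. H1-C7 forms. H1-C1 breaks. One new bond and one lost bond, and the same hydrogen is in both. C1-C7 is drawn single on the left and double on the right, so C1-C7 rises to a double bond. C7-Cl6 is drawn single on both sides. Counting neighbours makes a handy check: C1 goes from four neighbours to three, having given up H1, and C7 goes from two neighbours to three, having taken H1 on. The unnamed hydrogen stays on C1 throughout. The fluorine and the benzene ring are drawn the same on both sides, and the bond joining C1 to the ring is also drawn the same. So the atoms to watch along the path are H1, C1 and C7, with Cl6 attached to C7 and the fluorophenyl ring attached to C1.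

Energies are electronic, at B3LYP-D3(BJ)/def2-SVP in the gas phase, counted from the minimum at the reactant end of the path; how far a bond has come means the share made of its change in Wiberg bond order between the path's two ends. The step has a barrier of 11.2 kcal/mol and a reaction energy of -60.8 kcal/mol. The saddle point in numbers: H1-C7 1.34 Å (bond order 0.43) and H1-C1 1.30 Å (bond order 0.47). 45%: so far, on the mean, the two forming and breaking bonds have come at the saddle point; over 74 steps of the class, computed alike, the median is 48%, and the middle eight tenths run from 38% to 52%: this step lies inside that span. Of these steps the half with a reaction energy of -53.6 kcal/mol or under has its saddle points at a median of 44%, the other half at 51%: in this class the bonds have come less far at the saddle points of the more downhill steps; this step is of the more downhill half. Three classes computed alike, in the order of their median reaction energies, each with that median and with the median of how far the bonds have come at its saddle points: this step's class, 74 steps: -53.6 kcal/mol, 48%; a [2+2] cycloaddition of a ketene with a carbonyl compound to a beta-lactone, 371 steps: -30.4 kcal/mol, 34%; a four-electron ring opening of a 1-azetine, 329 steps: -6.0 kcal/mol, 47%. Eight of ten or more of the steps of this step's class keep within 10 points of its median; allow for as much on a next step of the class; less far the more downhill that next step is.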